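The forecaster thought of a cyclic transfer of two hydrogens on seeing the two structures. Partner A is `N[NH:1][OH:4]`, which bears N1, H1, H4 and O4, and partner B is `C=[C:6]=[CH2:9]`, which bears C6 and C9. The drawn structures say what has to change. The C9-H1 and C6-H4 bonds form, while the H1-N1 and H4-O4 bonds break. N1-O4 rises to a double bond and C9-C6 drops to a single bond. The reacting atoms C9, H1, N1, O4, H4 and C6 make a ring of six atoms at the transition state.

The forecaster reasoned that a hydrogen arriving at C6 would leave a stabilized allyl-type fragment. Addition at C9 would leave a vinyl-type centre. The forecaster therefore expected C6-H4 to be the shorter of the two forming bonds at the transition state. The forecaster guessed a definite length for each of them. The forecaster reasoned that a large driving force would help and that breaking two bonds to heteroatoms at once would cost energy. The forecaster guessed a definite barrier from that balance. The transition state was expected to sit in a central position.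

Now to the calculation, beginning with its overall course. Along the path the bonds change in one stage. Start with the new bond at the terminal carbon. The optimised structure has C9-H1 measuring 1.55 Å at the transition state; the forecast of 1.55 Å for C9-H1 came out exactly right, which counts as a hit. Next, the new bond at C6. The saddle point shows C6-H4 measuring 1.36 Å. The forecast of 1.35 Å for C6-H4 came out 0.01 Å too short, which counts as a hit.

Partner A has two bonds to hydrogen to give up. At the start of the path it carries H1-N1 measuring 1.02 Å at the reactant end of the path and H4-O4 measuring 0.97 Å. The saddle point has H1-N1 measuring 1.15 Å at the transition state and H4-O4 measuring 1.22 Å.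

Lengths are one measure, and bond orders are another. The charges are IAO charges and the bond orders are of Wiberg's kind, in the IAO basis, at B3LYP-D3(BJ)/def2-SVP. The two new bonds show a C9-H1 bond order of 0.26 at the transition state and a C6-H4 bond order of 0.41. The two bonds between heavy atoms show an N1-O4 bond order of 1.23 and a C9-C6 bond order of 1.41. Bond by bond, C9-H1 stands at 27% of its change in bond order, and C6-H4 stands at 43% of its change in bond order. On the breaking side, H1-N1 stands at 28% of its change in bond order, and H4-O4 stands at 45% of its change in bond order. The four forming and breaking bonds have made 36% of their change in bond order on average. The blind forecast that the transition state would be central does not hold: the transition state is early.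

Some charge moves between the molecules on the way: partner A has given up 0.11 e of charge at the transition state, and partner B has taken up 0.11 e of charge at the transition state. The frontier orbitals belong beside that charge shift: the gap from the HOMO of partner A to the LUMO of partner B at B3LYP-D3(BJ)/def2-SVP, 7.0 eV, is smaller than the gap from the HOMO of partner B to the LUMO of partner A at B3LYP-D3(BJ)/def2-SVP, 8.2 eV.

Now the energy. Energies are given in electronic energy at ωB97M-V/def2-TZVP//B3LYP-D3(BJ)/def2-SVP in the gas phase, unless something else is named, and a barrier is counted from the complex of the two partners. Bending the two molecules into their saddle-point shapes has a price, and the electronic distortion energy of partner A at B3LYP-D3(BJ)/def2-SVP in the gas phase, 42.7 kcal/mol, is larger than that of partner B, 16.9 kcal/mol. Against that price stands an electronic interaction energy of -34.8 kcal/mol between the two distorted partners at the transition state at B3LYP-D3(BJ)/def2-SVP in the gas phase. The step as a whole ends with a reaction energy of -34.8 kcal/mol in electronic energy between the minima at the two ends of the path at ωB97M-V/def2-TZVP//B3LYP-D3(BJ)/def2-SVP in the gas phase.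

That leaves the height of the climb. Keeping the structures of the saddle point and of the minima on both sides as B3LYP-D3(BJ)/def2-SVP gave them, the barrier in electronic energy above the complex of the two partners in the gas phase is 26.8 kcal/mol at B3LYP-D3(BJ)/def2-SVP, 38.4 kcal/mol at M06-2X/def2-TZVP and 37.6 kcal/mol at ωB97M-V/def2-TZVP. The blind forecast of 22.0 kcal/mol for the barrier in electronic energy above the complex of the two partners at ωB97M-V/def2-TZVP//B3LYP-D3(BJ)/def2-SVP in the gas phase came out 15.6 kcal/mol too low.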